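`C=CC[N+:1](=[CH2:7])[O-:5].c1cncc([C:6]#[CH:9])c1`

The ring to watch has five atoms at the transition state: N1, C7, C9, C6 and O5, taken from `C=CC[N+:1](=[CH2:7])[O-:5].c1cncc([C:6]#[CH:9])c1>>C=CC[N:1]1[CH2:7][CH:9]=[C:6](c2cccnc2)[O:5]1`. The step drawn here, read from left to right, is a 1,3-dipolar cycloaddition of a nitrone to an alkyne.

Reading the drawing: N1 carries the positive charge and O5 the negative one, C7 is a methylene end double-bonded to N1, and an allyl group hangs on N1. On the other partner, C6 carries the pyridine ring and C9 is the alkyne carbon with the hydrogen. Two new bonds are needed, C7-C9 and O5-C6. C7-N1 drops to a single bond. C9-C6, drawn triple, stands double in the product.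

Open points for my later self. How high is the barrier at this one saddle point? From which starting point is it counted? How far does the number move when only the level changes?

Convention for these notes: the level is ωB97M-V/def2-TZVP//B3LYP-D3(BJ)/def2-SVP in the gas phase and the energies are given in electronic energy, unless something else is named; a barrier is counted from the separated molecules. The calculation gives an 11.7 kcal/mol barrier in electronic energy above the separated molecules at ωB97M-V/def2-TZVP//B3LYP-D3(BJ)/def2-SVP in the gas phase. The two partners also form a complex at the reactant end of the path, and that minimum is a starting point of its own. Counting from there, the saddle point has a 17.4 kcal/mol barrier in electronic energy above the complex of the two partners at ωB97M-V/def2-TZVP//B3LYP-D3(BJ)/def2-SVP in the gas phase.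

How far apart do the two zeros lie? Counted from the complex of the two partners the barrier in electronic energy at B3LYP-D3(BJ)/def2-SVP in the gas phase is 7.6 kcal/mol higher than counted from the separated molecules. The depth of the complex is no sharp number here: in a double-zeta basis close partners borrow each other's basis functions, and that lowers both the complex and the transition state by a few kcal/mol against the separated molecules.

Next question: the level. The geometries stay put and only the single-point method changes. With the saddle point and the minima on both sides kept as optimised at B3LYP-D3(BJ)/def2-SVP, the barrier in electronic energy above the separated molecules in the gas phase comes to 6.1 kcal/mol at B3LYP-D3(BJ)/def2-SVP, 5.4 kcal/mol at B3LYP-D3(BJ)/6-31G(d), 10.8 kcal/mol at B3LYP-D3(BJ)/def2-TZVP, 12.9 kcal/mol at M06-2X/def2-TZVP and 11.7 kcal/mol at ωB97M-V/def2-TZVP. Now each shift against the level of the geometry, one at a time. With the same functional in a different basis, in electronic energy in the gas phase, the change from B3LYP-D3(BJ)/def2-SVP to B3LYP-D3(BJ)/6-31G(d)//B3LYP-D3(BJ)/def2-SVP moves the barrier, counted from the separated molecules, by 0.7 kcal/mol, which counts as about the same. Staying with that functional for one more basis, in electronic energy in the gas phase, the change from B3LYP-D3(BJ)/def2-SVP to B3LYP-D3(BJ)/def2-TZVP//B3LYP-D3(BJ)/def2-SVP raises the barrier, counted from the separated molecules, by 4.6 kcal/mol. Changing the functional as well, in electronic energy in the gas phase, the change from B3LYP-D3(BJ)/def2-SVP to M06-2X/def2-TZVP//B3LYP-D3(BJ)/def2-SVP raises the barrier, counted from the separated molecules, by 6.7 kcal/mol.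

Where does the step lead? The computed step has a reaction energy of -46.6 kcal/mol in electronic energy between the minima at the two ends of the path at ωB97M-V/def2-TZVP//B3LYP-D3(BJ)/def2-SVP in the gas phase. The same step shows a reaction energy of -44.5 kcal/mol in electronic energy between the minima at the two ends of the path at B3LYP-D3(BJ)/def2-SVP in the gas phase.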